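`CO/[CH:9]=[CH:7]/[CH:4]=[CH2:1].C=CC(=O)[CH:6]=[CH2:8]`

Let us start at the board with what is simply drawn. Every member has the same four-carbon chain, C1, C4, C7 and C9, with a methylene end at C1 and a group on C9. Every member also has the same partner, `C=CC(=O)C=C`, a ketone carrying two vinyl groups. The methoxy member shows the whole change: `CO/[CH:9]=[CH:7]/[CH:4]=[CH2:1].C=CC(=O)[CH:6]=[CH2:8]>>C=CC(=O)[C@H:6]1[CH2:1][CH:4]=[CH:7][C@@H:9](OC)[CH2:8]1`.

Two bonds form, C1-C6 and C9-C8, and the reacting atoms make a ring of six atoms at the transition state. C4-C7 rises to a double bond; C1-C4, C7-C9 and C6-C8 each drop to a single bond. The second vinyl group of the ketone stays as drawn on both sides.

Where does the variation sit? It sits on a reacting atom itself. The group hangs on C9, the carbon that closes onto C8. C8 is the methylene end of the vinyl group, and C6, its neighbour, carries the carbonyl. Each forming bond, then, joins an atom bearing a group to a methylene end. In the drawn product C6 and C9 are the two ring carbons with groups on them, and C8 is the methylene between them.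

We can sort the six by the atom that touches C9. In the methoxy member, `[CH2:1]=[CH:4]/[CH:7]=[CH:9]/OC`, that atom is oxygen, and in the methylthio member, `[CH2:1]=[CH:4]/[CH:7]=[CH:9]/SC`, it is sulfur; each of these carries a methyl group. A halogen sits directly on C9 in the fluoro member, `[CH2:1]=[CH:4]/[CH:7]=[CH:9]/F`, the bromo member, `[CH2:1]=[CH:4]/[CH:7]=[CH:9]/Br`, and the chloro member, `[CH2:1]=[CH:4]/[CH:7]=[CH:9]/Cl`. In the trifluoromethyl member, `[CH2:1]=[CH:4]/[CH:7]=[CH:9]/C(F)(F)F`, the atom is carbon, with three fluorines one atom back from C9.

What would one look for in these drawings alone? The forecaster reasoned that the carbonyl would make the shared partner poor in electrons. The forecaster argued that the barrier would then depend mainly on how well the diene could donate electron density. The forecaster thought that the methoxy group would be the strongest donor and that, being small, it would give the lowest barrier. The methylthio group should come next, and the forecaster reasoned that its sulfur would donate less effectively into the carbon framework. The forecaster pictured the halogens as weak donors that would also withdraw electrons. It reasoned that bromine would withdraw the least of the three and that fluorine would withdraw the most, with chlorine expected between them. The trifluoromethyl group should only withdraw, and the forecaster expected that it would give the highest barrier. From easiest to hardest, the expected sequence would be methoxy, methylthio, bromo, chloro, fluoro and trifluoromethyl.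

Now we need energies on the board, and a convention for them. Unless something else is named, an energy here is an electronic energy at ωB97M-V/def2-TZVP on geometries from B3LYP-D3(BJ)/def2-SVP in the gas phase, and a barrier is counted from the separated molecules. The blind forecast that the barriers would rise in the order the methoxy member, the methylthio member, the bromo member, the chloro member, the fluoro member and the trifluoromethyl member does not hold: in rising order of the barrier in electronic energy above the separated molecules at ωB97M-V/def2-TZVP//B3LYP-D3(BJ)/def2-SVP in the gas phase: the trifluoromethyl member, 14.7 kcal/mol, and the methylthio member, 14.8 kcal/mol, and the fluoro member, 15.0 kcal/mol, and the bromo member, 15.3 kcal/mol, and the chloro member, 15.4 kcal/mol, about the same; the methoxy member, 16.5 kcal/mol. Those six barriers cover a range of 1.8 kcal/mol between the lowest and the highest value of the barrier in electronic energy above the separated molecules at ωB97M-V/def2-TZVP//B3LYP-D3(BJ)/def2-SVP in the gas phase in the series.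

Which other quantity moves from member to member? Let us write the reaction energy beside the barriers. In rising order of the reaction energy in electronic energy between the separate, relaxed molecules of the two sides at ωB97M-V/def2-TZVP//B3LYP-D3(BJ)/def2-SVP in the gas phase: the trifluoromethyl member, -48.7 kcal/mol, and the bromo member, -48.5 kcal/mol, and the fluoro member, -47.7 kcal/mol, about the same; the chloro member, -46.4 kcal/mol, and the methylthio member, -45.9 kcal/mol, about the same; the methoxy member, -41.6 kcal/mol.

Let us keep that row on the board and walk over to the saddle point itself. How long is each forming bond there? We take the two bonds one at a time. In rising order of the length of C1-C6 at the transition state: the methoxy member, 2.32 Å, and the methylthio member, 2.35 Å, about the same; the bromo member, 2.44 Å, and the chloro member, 2.44 Å, about the same; the fluoro member, 2.48 Å, and the trifluoromethyl member, 2.49 Å, about the same.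

The other forming bond we read member by member. The optimised structures have C9-C8 at 2.09 Å at the transition state of the methoxy member, C9-C8 at 2.11 Å at the transition state of the methylthio member and C9-C8 at 2.08 Å at the transition state of the fluoro member. For the remaining three we write down C9-C8 at 2.11 Å at the transition state of the bromo member, C9-C8 at 2.10 Å at the transition state of the chloro member and C9-C8 at 2.10 Å at the transition state of the trifluoromethyl member.

Lengths are one ruler, and bond orders are another. For the second ruler we need a definition: by bond order is meant the Wiberg bond order in the IAO basis, at B3LYP-D3(BJ)/def2-SVP. As for the place of the saddle point on the path, the transition state is early in all six members. How far have the new bonds come, member by member? The two forming bonds have made 38% of their change in bond order on average at the transition state of the methoxy member, and the two forming bonds have made 37% of their change in bond order on average at the transition state of the methylthio member. Moving along the board, the two forming bonds have made 34% of their change in bond order on average at the transition state of the fluoro member, and the two forming bonds have made 35% of their change in bond order on average at the transition state of the chloro member. The last column holds two entries: the two forming bonds have made 35% of their change in bond order on average at the transition state of the bromo member, and the two forming bonds have made 34% of their change in bond order on average at the transition state of the trifluoromethyl member.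

How evenly do the two bonds change? Here we write one number per member. The calculation assigns a synchronicity of 0.83 at the transition state of the methoxy member and a synchronicity of 0.80 at the transition state of the methylthio member. With a halogen on C9 we have a synchronicity of 0.73 at the transition state of the fluoro member, a synchronicity of 0.76 at the transition state of the bromo member and a synchronicity of 0.76 at the transition state of the chloro member. The remaining entry is a synchronicity of 0.73 at the transition state of the trifluoromethyl member.

Let us close by setting the two bonds against each other inside single members. At the transition state of the fluoro member, C9-C8 is further along than C1-C6, and C9-C8 is further along than C1-C6 at the transition state of the trifluoromethyl member. Two entries remain for this comparison: at the transition state of the chloro member, C1-C6 is less advanced than C9-C8, and at the transition state of the bromo member, C9-C8 is further along than C1-C6.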